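Start with the drawing: `C/[N:8]=[CH:6]/[CH-:4][N+:7]#[C:1]c1ccc([N+](=O)[O-])cc1>>C[n:8]1[cH:6][cH:4][n:7][c:1]1-c1ccc([N+](=O)[O-])cc1`. At the left end a methyl group sits on N8, and N8 is double-bonded to C6, which carries one hydrogen. C6 is joined by a single bond to C4, a carbon with one hydrogen and a formal negative charge. C4 is attached to N7, which has a formal positive charge and a triple bond to C1. C1 carries the other substituent, a phenyl ring with a nitro group in the para position. The step drawn here, read from left to right, is a ring closure of a C-imidoyl nitrile ylide to an imidazole.

What would I look for on this drawing? The new connection. C1-N8 forms, and that is the one new bond in the scheme. The product holds a five-membered ring with two nitrogens, the methyl group on one of them and the nitrophenyl group on the carbon between them. C1-N7, C6-N8 and C4-C6 stand inside that ring as well.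

That leaves plenty open. How close are N8 and C1 at the top of the climb? How far has the new bond got there, and what has happened to the bonds around it? Does charge pass between the two joining atoms? How high is the climb, and where does the step finish?

The optimised transition state has C1-N8 measuring 2.64 Å at the transition state, set against C1-N8 measuring 1.38 Å at the product end of the path. The bond orders are of Wiberg's kind, in the IAO basis and the charges are IAO charges, at B3LYP-D3(BJ)/def2-SVP. The new link has a C1-N8 bond order of 0.15 at the transition state. C1-N8 has covered 8% of the way to its product bond order. Around the forming ring, the saddle point shows a C4-C6 bond order of 1.19, a C6-N8 bond order of 1.73 and a C1-N7 bond order of 2.15. This is an early transition state.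

Now the two joining atoms. C1 shows a charge of 0.16 e on C1 at the reactant end of the path and a charge of 0.19 e on C1 at the transition state. N8 shows a charge of -0.32 e on N8 at the reactant end of the path and a charge of -0.32 e on N8 at the transition state.

Next comes the height of the climb. Unless the sentence names something else, read every energy as electronic energy at B3LYP-D3(BJ)/def2-TZVP on geometries from B3LYP-D3(BJ)/def2-SVP in the gas phase and every barrier as measured from the reactant at its lowest located minimum. How does that height look across methods? Keeping the structures of the saddle point and of the minima on both sides as B3LYP-D3(BJ)/def2-SVP gave them, the barrier in electronic energy above the reactant at its lowest located minimum in the gas phase is 1.2 kcal/mol at B3LYP-D3(BJ)/def2-SVP, 2.0 kcal/mol at B3LYP/6-31G(d), 1.3 kcal/mol at PBE0-D3(BJ)/def2-SVP, 1.0 kcal/mol at ωB97X-D/6-311+G(d,p) and 1.3 kcal/mol at B3LYP-D3(BJ)/def2-TZVP.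

What happens to the barrier with a continuum model around the molecule? At B3LYP-D3(BJ)/def2-SVP, in electronic energy, the SMD (solvation model based on density) continuum model of toluene in place of the gas phase moves the barrier, counted from the reactant at its lowest located minimum, by 0.6 kcal/mol: the two values count as about the same. At B3LYP-D3(BJ)/def2-SVP, in electronic energy, the SMD (solvation model based on density) continuum model of acetonitrile in place of the gas phase raises the barrier, counted from the reactant at its lowest located minimum, by 1.1 kcal/mol.

The step finishes with a -55.6 kcal/mol reaction energy at B3LYP-D3(BJ)/def2-TZVP//B3LYP-D3(BJ)/def2-SVP in the gas phase, in electronic energy, between the reactant and the product, each at its lowest located minimum. B3LYP-D3(BJ)/def2-TZVP puts this step's reaction energy too high: on the same geometries ωB97M-V/def2-TZVP gives -67.9 kcal/mol.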